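`C[C:4]1(C)[CH:3]=[CH:1][C:7](c2cc(F)cc(F)c2)=[CH:6][S:2]1`

The bond that has to break is S2-C4, in the reaction as drawn: `C[C:4]1(C)[CH:3]=[CH:1][C:7](c2cc(F)cc(F)c2)=[CH:6][S:2]1>>C[C:4](C)=[CH:3]/[CH:1]=[C:7](/c1cc(F)cc(F)c1)[CH:6]=[S:2]`. As drawn, from left to right, this step is a six-electron ring opening of a 2H-thiopyran, in which the bond from sulfur to the saturated ring carbon breaks, to an open-chain thiocarbonyl compound with a cis middle double bond. The reactant is a six-membered ring made of S2, C4, C3, C1, C7 and C6. C4 is the saturated ring carbon: it is bonded to S2 and C3 and carries two methyl groups. C3-C1 and C7-C6 are drawn as ring double bonds, and the single bond C1-C7 joins them. S2 is bonded to C6, and C6, C3 and C1 each bear one hydrogen. C7 carries the aryl group, a phenyl ring with fluorine at both positions meta to C7. Once S2-C4 breaks, the ring is open. S2-C6 rises to a double bond, which leaves S2 bonded to C6 alone, as the sulfur of a thiocarbonyl group on a carbon with one hydrogen. C4-C3 rises to a double bond, and C4 now bears its two methyl groups at the end of the chain. C1-C7 rises to a double bond, the middle double bond of the chain, with the aryl group on C7. C3-C1 and C7-C6 each drop to a single bond. On geometries from B3LYP-D3(BJ)/def2-SVP throughout: electronic energies in the gas phase, with barriers from the reactant at its lowest located minimum. This step's barrier is 30.7 kcal/mol at M06-2X/def2-TZVP and 31.9 kcal/mol at ωB97M-V/def2-TZVP: it moves by +1.2 kcal/mol. In its class the 290 steps computed alike have a median move of +1.2 kcal/mol; eight of ten moves range from +0.8 kcal/mol to +1.4 kcal/mol: this step lies inside that span. For a next step of this class computed alike, add the class's median to its barrier at M06-2X/def2-TZVP and allow 0.4 kcal/mol either way for the barrier at ωB97M-V/def2-TZVP: it held in eight of ten or more of these steps. Left as they are, this step's two barriers are 1.2 kcal/mol apart; the sum comes to 31.9 kcal/mol with the median, 0.0 kcal/mol away: within the allowance. This step is itself among the 290 steps counted.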